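Notes to self on this step: `Fc1ccccc1[C:3]([CH:4]=[C:9]=[O:10])=[O:6].[CH:1]#[CH:7]>>Fc1ccccc1-[c:3]1[cH:4][c:9](=[O:10])[cH:7][cH:1][o:6]1`.

The forecaster pictured the left-hand molecule as a four-atom diene running from O6 through C3 and C4 to C9 and the alkyne as its two-carbon mate. The step drawn here, read from left to right, is a [4+2] cycloaddition of an alpha-oxoketene with an alkyne to a 4H-pyran-4-one. Partner A is `[O:10]=[C:9]=[CH:4][C:3](=[O:6])c1ccccc1F`, which bears C3, C4, O6, C9 and O10, and partner B is `[CH:1]#[CH:7]`, which bears C1 and C7.

Reading the drawing: C3 bears the ortho-fluorophenyl group and the carbonyl oxygen O6, C4 carries one hydrogen, and C9 is the central ketene carbon with O10 on it. C1 and C7 are joined by a triple bond and each carries one hydrogen. The chain O6, C3, C4, C9 is unbroken in partner A, so C1 and C7 bridge its two ends and a ring closes. Two bonds form, O6-C1 and C9-C7. The product `[O:10]=[c:9]1[cH:7][cH:1][o:6][c:3](-c2ccccc2F)[cH:4]1` has a six-membered ring with one oxygen in it. Going round, the ring atoms are O6, C3, C4, C9, C7 and C1. O10 stays on C9 as a carbonyl outside that ring.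

Back to the forecast. The forecaster judged C9 the electrophilic site of partner A, flanked by two cumulated double bonds and drained by the neighbouring aroyl group. It reasoned that unactivated partner B would be only weakly nucleophilic. The forecaster expected the stronger interaction at the transition state between C9 and C7. It thought O6 a less willing nucleophile toward an unpolarized alkyne carbon. The forecaster concluded that C9-C7 would be the tighter contact and that O6-C1 would stay noticeably longer. Partner B should also be a poor reactant, with a strong pi bond and no activating substituent. The polarized ketene terminus and the new ring should keep the climb from being extreme. The forecaster concluded that a strongly exothermic step with partly formed bonds would have a central transition state.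

Now the calculation, one question at a time. What sort of path is it, and what does the saddle point look like? The path runs in one stage, and the transition state has a single imaginary frequency of 483i cm-1. How is that motion shared between the two new bonds? C9-C7 makes up 71% of the stretching of the two forming bonds in the imaginary mode, and O6-C1 makes up 29% of the stretching of the two forming bonds in the imaginary mode.

Distances next, starting with the carbon-carbon contact. The optimised structure has C9-C7 at 2.08 Å at the transition state. The forecast of 2.10 Å for C9-C7 was 0.02 Å too long, which counts as a hit. Then the oxygen end of the new ring. Here the saddle point has O6-C1 at 2.16 Å. The forecast of 2.40 Å for O6-C1 was 0.24 Å too long. For scale, compare C9-C7 at 1.47 Å at the product end of the path and O6-C1 at 1.35 Å.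

That covers the distances. Bond orders are Wiberg bond orders in the IAO basis and charges are IAO charges, at B3LYP-D3(BJ)/def2-SVP. The bond order of O6-C1 at the transition state, 0.20, is smaller than that of C9-C7, 0.33. Within partner A, the same structure has a bond order of 1.55 for O6-C3 at the transition state, a bond order of 1.42 for C4-C9 and a bond order of 1.24 for C3-C4. Partner B has a bond order of 2.54 for C1-C7, and the ketene end has a bond order of 1.96 for O10-C9. Now the progress of the two new bonds. C9-C7 has covered 31% of the way to its product bond order, and O6-C1 has covered 17% of the way to its product bond order. On average the two forming bonds stand at 24% of their change in bond order, with a synchronicity of 0.72 at the transition state. As for the look of the transition state, the blind forecast that the transition state would be central does not hold: the transition state is early.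

Next the orbitals, to see which pairing of the two partners is the closer one. Partner A has the HOMO of partner A at -7.1 eV at B3LYP-D3(BJ)/def2-SVP and the LUMO of partner A at -2.0 eV at B3LYP-D3(BJ)/def2-SVP. Partner B has the HOMO of partner B at -8.0 eV at B3LYP-D3(BJ)/def2-SVP and the LUMO of partner B at 1.0 eV at B3LYP-D3(BJ)/def2-SVP. The gap from the HOMO of partner B to the LUMO of partner A at B3LYP-D3(BJ)/def2-SVP, 6.0 eV, is smaller than the gap from the HOMO of partner A to the LUMO of partner B at B3LYP-D3(BJ)/def2-SVP, 8.1 eV. Charge moves between the partners as well. Partner B has given up 0.12 e of charge at the transition state, and partner A has taken up 0.12 e of charge at the transition state.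

Last comes the energy of the step. Barriers are counted from the separated molecules; unless something else is named they are given in electronic energy, in the gas phase, at ωB97X-D/def2-TZVP//B3LYP-D3(BJ)/def2-SVP. The calculation gives the step as a whole a reaction energy of -57.7 kcal/mol in electronic energy between the separate, relaxed molecules of the two sides at ωB97X-D/def2-TZVP//B3LYP-D3(BJ)/def2-SVP in the gas phase. The climb itself comes out as a 23.9 kcal/mol barrier in electronic energy above the separated molecules at ωB97X-D/def2-TZVP//B3LYP-D3(BJ)/def2-SVP in the gas phase. The blind forecast of 27.0 kcal/mol for the barrier in electronic energy above the separated molecules at ωB97X-D/def2-TZVP//B3LYP-D3(BJ)/def2-SVP in the gas phase was 3.1 kcal/mol too high.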